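What could the forecaster see, and what could it not? It saw the reaction as drawn: `COc1c(OC)cc(cc1)-c1cc(=O)n2ccc[c:5]([O-:4])c2n1.C[CH2:6][Br:9]>>COc1c(OC)ccc(-c2cc(n3c(n2)[c:5]([O:4][CH2:6]C)ccc3)=O)c1.[Br-:9]`. It saw no number of any calculation. The drawing shows a halide displacement at carbon by an aryloxide. Read off the drawing, the substrate bears O4 as an anionic oxygen on C5 of the fused ring system, and the bromoethane bears Br9 on its methylene carbon C6. The new bond O4-C6 forms and C6-Br9 breaks.

The forecaster pictured O4 attacking C6 opposite Br9. It reasoned that the charge of the anion would spread into the fused rings and toward the ring carbonyl group. It judged the anion a weaker nucleophile than a simple phenoxide. It thought the methyl group on C6 would add to the barrier. The forecaster expected ion-dipole attraction to keep the electronic saddle point close to the separated partners. It reasoned that bringing two species together would cost translational and rotational entropy, and that this cost would be added to the free-energy barrier. It thought a stabilised nucleophile would tighten the oxygen approach. It expected C6-Br9 to be stretched at the transition state, and it expected O4-C6 to lie beyond its final length.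

How high, then, is the barrier? That is the first thing to establish. Behind both energies and geometries stands the neural network potential OrbMol v2. Barriers start from the isolated molecules, in gas-phase free energy (low modes after Grimme, 298 K, 1 atm), unless said otherwise. The reactants face a barrier that comes to 15.9 kcal/mol. The blind guess of 16.5 kcal/mol for the barrier ended up 0.6 kcal/mol too high. The path was followed from one initial conformer.

And the step as a whole? Next comes a -0.8 kcal/mol reaction energy between the separated, relaxed molecules of the two sides.

What has to be known about the saddle point is how much of each bond is present there. Bond orders (Wiberg) and charges are those of GFN2-xTB. The bond orders come out as a bond order of 0.54 for C6-Br9 in the transition state, a bond order of 0.28 for O4-C6 and a bond order of 1.37 for C5-O4.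

Distances come next, each with its own reference. What does the breaking bond measure in the reactant? The bromoethane has a C6-Br9 length of 1.98 Å at the reactant end of the path, against a C6-Br9 distance of 2.45 Å in the transition state. The guess of 2.37 Å for C6-Br9 came out 0.08 Å too short.

And the forming bond? The product has O4-C6 measuring 1.46 Å at the product end, and the saddle point has O4-C6 measuring 2.06 Å in the transition state. The forecast of 2.00 Å for O4-C6 lay 0.06 Å too short. The potential was built to copy ωB97M-V in def2-TZVPD.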